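`C[Si](C)(C)O[C@H:4]1[CH:6]=[CH:9][CH:1]=[CH:3]1`

Question: for the shift of H4 around the ring of `C[Si](C)(C)O[CH:4]1[CH:6]=[CH:9][CH:1]=[CH:3]1`, how does the computed barrier depend on the level at which the energy is evaluated?

Answer. Two bonds to hydrogen carry the step: H4-C4 breaks and H4-C3 forms. In the reactant, drawn with labels as `C[Si](C)(C)O[C@H:4]1[CH:6]=[CH:9][CH:1]=[CH:3]1`, C4 bears both H4 and the silyloxy oxygen, and it is joined in a five-membered ring to C6 on one side and to C3 on the other. H4 passes from C4 to the neighbouring ring atom C3. The double bonds are redrawn in the same step. C4-C6 rises to a double bond and C6-C9 drops to a single bond. C9-C1 rises to a double bond and C1-C3 drops to a single bond. The product `C[Si](C)(C)O[C:4]1=[CH:6][CH:9]=[CH:1][CH2:3]1` therefore has the silyloxy oxygen on a doubly bonded carbon, C4, and a methylene group at C3.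

The saddle point and the minima on both sides were optimised at B3LYP-D3(BJ)/def2-SVP in the gas phase. The other two levels are single points on those structures. What is open is this: what does going to each of these levels do to the barrier, and how high is the barrier at each? To fix the convention, energies are given in electronic energy at B3LYP-D3(BJ)/def2-SVP in the gas phase, unless something else is named, and a barrier is counted from the reactant at its lowest located minimum.

The shifts come before the barriers themselves. With the basis set kept and the functional exchanged, the outcome is as follows: in electronic energy in the gas phase, the change from B3LYP-D3(BJ)/def2-SVP to ωB97X-D/def2-SVP//B3LYP-D3(BJ)/def2-SVP moves the barrier, counted from the reactant at its lowest located minimum, by 0.8 kcal/mol, which counts as about the same. For the level with the triple-zeta basis set, in electronic energy in the gas phase, the change from B3LYP-D3(BJ)/def2-SVP to ωB97X-D/def2-TZVP//B3LYP-D3(BJ)/def2-SVP raises the barrier, counted from the reactant at its lowest located minimum, by 1.2 kcal/mol.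

Now the barriers, in the same order of levels. The level of the geometry yields a barrier of 20.9 kcal/mol in electronic energy above the reactant at its lowest located minimum at B3LYP-D3(BJ)/def2-SVP in the gas phase. The single point that comes next has a barrier of 20.2 kcal/mol in electronic energy above the reactant at its lowest located minimum at ωB97X-D/def2-SVP//B3LYP-D3(BJ)/def2-SVP in the gas phase. The remaining single point comes out as a barrier of 22.2 kcal/mol in electronic energy above the reactant at its lowest located minimum at ωB97X-D/def2-TZVP//B3LYP-D3(BJ)/def2-SVP in the gas phase.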